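`CC[S@:3]([CH2:6][CH3:4])=[N:5]C(=O)c1c(F)c(F)c(F)c(F)c1F`

Start with what you can read off the drawing. Sulfur S3 carries two ethyl groups and a double bond to nitrogen N5. N5 carries a carbonyl group, and the carbonyl carbon sits on a pentafluorophenyl ring. One ethyl group reacts: its carbon C6 is bonded to S3, and its methyl carbon C4 bears the hydrogen H4. Here is the step as drawn: `CC[S@:3]([CH2:6][CH3:4])=[N:5]C(=O)c1c(F)c(F)c(F)c(F)c1F>>[CH2:4]=[CH2:6].CC[S:3][NH:5]C(=O)c1c(F)c(F)c(F)c(F)c1F`. What has to change? H4-N5 forms, H4-C4 breaks, C6-S3 breaks, S3-N5 drops to a single bond, and C4-C6 rises to a double bond. The step drawn here, read from left to right, is a syn elimination of a sulfilimine over five centres, the nitrogen taking the beta hydrogen, giving an alkene and a sulfenamide.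

How high should the barrier be? The forecaster reasoned that conjugation of the N5 lone pair into the carbonyl would make N5 a weak base and a poor proton abstractor, and that this would raise the barrier. The forecaster thought that the same electron withdrawal should help the cleavage of C6-S3 once the proton began to transfer. The forecaster argued that the unsubstituted ethene would bring no stabilisation and that the primary hydrogen on C4 would have no special activation.

And where should the step end? The forecaster judged that a strengthened nitrogen-hydrogen bond and relief at the sulfur-nitrogen double bond would leave the separated products above the reactant in electronic energy.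

So what does the calculation say? Here the level is ωB97M-V/def2-TZVP//B3LYP-D3(BJ)/def2-SVP in the gas phase, energies are told in electronic energy and a barrier is measured from the reactant at its lowest located minimum, save where something else is named. The saddle point stands at a barrier of 37.2 kcal/mol at ωB97M-V/def2-TZVP//B3LYP-D3(BJ)/def2-SVP in the gas phase, in electronic energy, above the reactant at its lowest located minimum. The blind forecast of 32.0 kcal/mol for the barrier in electronic energy above the reactant at its lowest located minimum at ωB97M-V/def2-TZVP//B3LYP-D3(BJ)/def2-SVP in the gas phase was 5.2 kcal/mol too low.

Is that the only number you can quote for this saddle point? Go through the kinds of energy one at a time. The vibrational ground state brings you to a barrier of 33.5 kcal/mol at ωB97M-V/def2-TZVP//B3LYP-D3(BJ)/def2-SVP in the gas phase, in electronic energy with zero-point energy, above the reactant at its lowest located minimum. The next kind gives a barrier of 33.3 kcal/mol at ωB97M-V/def2-TZVP//B3LYP-D3(BJ)/def2-SVP in the gas phase, in enthalpy, above the reactant at its lowest located minimum. Then comes a barrier of 34.0 kcal/mol at ωB97M-V/def2-TZVP//B3LYP-D3(BJ)/def2-SVP in the gas phase, in free energy (harmonic, 1 atm), above the reactant at its lowest located minimum.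

What is the treatment of low modes after Grimme? Each vibration's entropy is placed between that of a harmonic oscillator and that of a free rotor, the softer the vibration the closer to the rotor, while zero-point energy and enthalpy stay harmonic. That treatment gives a barrier of 33.9 kcal/mol at ωB97M-V/def2-TZVP//B3LYP-D3(BJ)/def2-SVP in the gas phase, in free energy (low modes after Grimme, 1 atm), above the reactant at its lowest located minimum.

Now the standard state. The harmonic treatment gives a barrier of 34.0 kcal/mol at ωB97M-V/def2-TZVP//B3LYP-D3(BJ)/def2-SVP in the gas phase, in free energy (harmonic, 1 M), above the reactant at its lowest located minimum. The treatment of low modes gives a barrier of 33.9 kcal/mol at ωB97M-V/def2-TZVP//B3LYP-D3(BJ)/def2-SVP in the gas phase, in free energy (low modes after Grimme, 1 M), above the reactant at its lowest located minimum.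

Where does the step lead? The path ends at a reaction energy of -5.1 kcal/mol at ωB97M-V/def2-TZVP//B3LYP-D3(BJ)/def2-SVP in the gas phase, in electronic energy, between the minima at the two ends of the path. The geometry level shows a reaction energy of -11.5 kcal/mol at B3LYP-D3(BJ)/def2-SVP in the gas phase, in electronic energy, between the minima at the two ends of the path. The step also has a reaction energy of 4.7 kcal/mol at ωB97M-V/def2-TZVP//B3LYP-D3(BJ)/def2-SVP in the gas phase, in electronic energy, between the separate, relaxed molecules of the two sides. The blind forecast of 4.0 kcal/mol for the reaction energy in electronic energy between the separate, relaxed molecules of the two sides at ωB97M-V/def2-TZVP//B3LYP-D3(BJ)/def2-SVP in the gas phase was 0.7 kcal/mol too low, which counts as a hit.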